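What could the forecaster see, and what not? It saw the two drawn structures, `[H]/[N:1]=[C:4]1/CC[CH2:5][CH2:3][O:7]1` and `C(C[CH:5]=[CH2:3])[C:4]([NH2:1])=[O:7]`, and the list of bonds that change. It saw no energy, no length and no bond order. The reactant is a ring of six atoms with O7 in it and an imine nitrogen N1 outside it on C4. The product is an open chain. Between the two pictures N1-H5 forms, C5-H5 breaks and C3-O7 breaks.

How high would the barrier be? The forecaster reasoned that a carbon-oxygen single bond and an unactivated bond from carbon to hydrogen would both have to stretch before the new double bonds could pay anything back. It thought that the lone pair on nitrogen should accept the hydrogen readily, and that the imidate carbon should polarise the breaking bond to oxygen. The forecaster concluded that the barrier should lie under that of a plain alkyl ether of this kind and above that of a simple sigmatropic shift.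

How long would the breaking bonds be at the saddle point? The forecaster expected C3-O7 to be markedly stretched, because it judged this to be the weakest bond broken and the one that should carry the bulk of the reorganisation. It expected C5-H5 to be clearly extended as well. Where would the saddle point sit? The forecaster argued that a favourable bond exchange and the need for much stretching should balance, and it guessed a central transition state.

The data set of Grambow, Pattanaik and Green gives the saddle point and the energies at B97-D3/def2-mSVP: electronic energies in the gas phase, each side as the set optimised it. Ours, at B3LYP-D3(BJ)/def2-SVP on the set's geometries, are the bond orders (Wiberg, IAO basis), the IAO charges and any energy named at that level. The set checked that the motion of the imaginary mode fits the bonds that change, and it reports no path followed down from the saddle point.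

What has to be known about the geometry? The reacting atoms form a ring of six atoms at the transition state. For the hydrogen, the optimised structures have a C5-H5 distance of 1.10 Å in the reactant and a C5-H5 distance of 1.26 Å at the transition state. On this length, the forecast of 1.40 Å for C5-H5 is 0.14 Å longer than the calculated value and counts as a hit. On its other side the saddle point shows an N1-H5 distance of 1.56 Å, to be set beside an N1-H5 distance of 1.02 Å in the product.

What of the bond to the ring oxygen? The calculation finds a C3-O7 distance of 1.45 Å in the reactant and a C3-O7 distance of 2.29 Å at the transition state. The forecast of 2.05 Å for C3-O7 is 0.24 Å shorter than the calculated value.

Lengths of different bonds are hard to set against each other. What do the bond orders say? The bond order of C3-O7 at the transition state, 0.30, is smaller than that of C5-H5, 0.58. Counted as shares of each bond's own change, C3-O7 has made 68% of its change in bond order at the transition state, while C5-H5 has made 39% of its change in bond order. For the forming bond, N1-H5 has made 31% of its change in bond order. The three bonds that only change their order stand at a bond order of 1.39 for C5-C3, a bond order of 1.47 for C4-O7 and a bond order of 1.42 for N1-C4. Does charge collect on the oxygen? The analysis has O7 with a charge of -0.37 e in the reactant and O7 with a charge of -0.48 e at the transition state. As one figure for how evenly the bonds change, there is a synchronicity of 0.76 at the transition state.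

Where does the saddle point sit between the two sides? The three forming and breaking bonds have made 46% of their change in bond order on average at the transition state. As to its position, the blind forecast that the transition state would be central holds: the saddle point is central.

What remains are the energies. Between the two sides stands a reaction energy of -2.6 kcal/mol. The way back has a 60.1 kcal/mol reverse barrier above the product. In the forward direction the computed result is a barrier above the reactant that comes to 57.5 kcal/mol. For this height, the blind forecast of 47.0 kcal/mol for the barrier lies 10.5 kcal/mol under the calculated value.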